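`O=C[C@@H:4]1[CH:6]=[CH:1][O:2]1`

You have bonds to make and break here, and the labels on O2, C4, C1 and C6 name them: `O=C[C@@H:4]1[CH:6]=[CH:1][O:2]1>>O=C/[CH:4]=[CH:6]/[CH:1]=[O:2]`. As drawn, from left to right, this step is a four-electron ring opening of a 2H-oxete.

On the left stands a four-membered ring of O2, C1, C6 and C4, with a double bond between C1 and C6. On the right stands an open chain with an aldehyde group at each end and a carbon-carbon double bond in the middle. Which bond is gone? O2-C4 breaks, and the ring opens. What is new on the right? No two separate atoms join; O2-C1 rises to a double bond, and C6-C4 rises to a double bond. C1-C6 drops to a single bond. O2 and C1 are now the oxygen and carbon of an aldehyde group. And what sits at the reacting atoms? C4 bears the other aldehyde group, present on both sides. On the left C4 is a drawn stereocentre; on the right that stereocentre is gone, and the two aldehyde groups stand trans across C6-C4 as drawn.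

Everything here is at B3LYP-D3(BJ)/def2-SVP in the gas phase, the geometries and harmonic frequencies too; throughout this class one molecule becomes another; both reaction energies are differences between the reactant and the product, each at its lowest located minimum, product side less reactant side. This step has an electronic reaction energy of -31.4 kcal/mol; with zero-point energy it stands at -31.9 kcal/mol: a correction of -0.5 kcal/mol. Every vibration keeps some energy even at absolute zero, its zero-point energy; no molecule is gained or lost here, so the correction reflects stiffer or softer vibrations, not more or fewer of them. Over 14,077 computed steps of every class in which one molecule becomes another (up to 26 non-hydrogen atoms), the middle one of the corrections is 0.0 kcal/mol; four in five stay between -0.9 kcal/mol and +1.8 kcal/mol; without a class to go by, the estimate is the electronic reaction energy itself, give or take 1.8 kcal/mol. Among 319 counted steps of this class the median correction is -0.5 kcal/mol; -0.9 kcal/mol to -0.2 kcal/mol holds four in five; this step lies inside that range. The class's rule gives a further step's reaction energy with zero-point energy as its electronic reaction energy less 0.5 kcal/mol, give or take 0.4 kcal/mol, that range's farthest reach from its median; what the margin covers is the correction's spread, not the error of a reaction energy. On this step the coarser rule adds nothing: -31.4 kcal/mol against -31.9 kcal/mol computed, 0.5 kcal/mol apart, inside the coarser rule's margin of 1.8 kcal/mol. With the class's median, -31.4 kcal/mol less 0.5 kcal/mol, the estimate for this step, -31.9 kcal/mol, meets the computed value to the tenth; of the two the class's rule lands nearer.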